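`Cl[C:6]#[CH:8].C[B:3](Cl)[Cl:2]>>C[B:3](Cl)/[C:6](Cl)=[CH:8]\[Cl:2]`

`CC(C)C[C:6]#[CH:8].C[B:3](Cl)[Cl:2]>>CC(C)C/[C:6](=[CH:8]/[Cl:2])[B:3](C)Cl`

As drawn, from left to right, either reaction is a haloboration of an alkyne, boron and the halogen adding to one side over four centres.

The single change between the two structures is the group on C6: the chloro member carries a chlorine atom there, and the isobutyl member carries an isobutyl group, joined through its methylene carbon. Each alkyne is terminal, with C6 and C8 joined by a triple bond and one hydrogen on C8. The second molecule is the same in both members: methylboron dichloride, in which B3 holds a methyl group and two chlorine atoms, one of them Cl2. Two bonds form and one breaks, alike in both members. C6-B3 forms. C8-Cl2 forms. B3-Cl2 breaks. C6-C8 is a triple bond in the alkyne and a double bond in the product. The changed group sits on C6, a reacting atom at one end of the new bond to boron. Each product is an alkene with B3 on C6 and Cl2 on C8, on the same side of the double bond. B3 keeps its methyl group and its other chlorine atom. The chloro member's product has chlorine on both alkene carbons, and the isobutyl member's has chlorine on C8 alone.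

For either member a barrier is the height above the separated molecules; no structure is optimised anew for the other kind of energy: geometries and harmonic frequencies are those of B3LYP-D3(BJ)/def2-SVP; which barrier is the lower is said only for gaps over 1.0 kcal/mol; every barrier below is computed at B3LYP-D3(BJ)/def2-SVP in the gas phase; to get the zero-point-corrected energy, the harmonic vibrations' zero-point energy is added to the electronic energy.

In electronic energy, the chloro member has a barrier of 18.8 kcal/mol and the isobutyl member one of 15.4 kcal/mol; the isobutyl member's is the lower by 3.4 kcal/mol.

In the zero-point-corrected energy one finds a barrier of 19.3 kcal/mol for the chloro member and of 16.2 kcal/mol for the isobutyl member: the two lie 3.1 kcal/mol apart, and the isobutyl member has the lower barrier.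

From electronic energy to the zero-point-corrected energy the chloro member's barrier moves by +0.5 kcal/mol and the isobutyl member's by +0.8 kcal/mol; taken as the isobutyl member's barrier less the chloro member's, the gap is -3.4 kcal/mol in electronic energy and -3.1 kcal/mol in the zero-point-corrected energy, a move of 0.3 kcal/mol.

For the 35 pairs counted in this class, which 39 reactions make up, 0.5 kcal/mol is the median size of a barrier's move and 0.1 kcal/mol that of a gap's; eight of ten gaps move by 0.4 kcal/mol or less; 30 of the pairs have a gap that is called in electronic energy: in the zero-point-corrected energy the order is kept in 29 of these, turned round in none and too close to call in 1; this pair is one of those counted.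

Should a further pair of this class come up, what the gap is in electronic energy serves as the estimate in the zero-point-corrected energy, and 0.4 kcal/mol is what eight of ten keep within; against a gap's 0.1 kcal/mol, a barrier's own median move is 0.5 kcal/mol: twice as much or more; how true the harmonic treatment is lies outside these numbers.

Worked on this pair: a move of 0.3 kcal/mol, within the 0.4 kcal/mol that eight of ten keep; the order of the two holds, with the isobutyl member the lower in electronic energy as in the zero-point-corrected energy.

How often such an estimate holds was counted on some computed cases of the class; for further cases it may hold less often.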